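Which bonds have to be made and broken in `CC(C)(C)[C:1]#[CH:4].Br[B:5](Br)[Br:6]>>CC(C)(C)/[C:1](=[CH:4]/[Br:6])[B:5](Br)Br`? C1-B5 and C4-Br6 form, and B5-Br6 breaks. C1-C4 is drawn as a triple bond on the left and as a double bond on the right.

As drawn, from left to right, this step is a haloboration of an alkyne, boron and the halogen adding to one side over four centres.

Which two molecules meet? The alkyne is tert-butylacetylene: C1 carries the tert-butyl group and C4 carries the terminal hydrogen. The other partner is boron tribromide, in which B5 carries three bromine atoms, Br6 among them.

Which end of the alkyne takes which atom? The boron goes to the substituted carbon C1, and the bromine goes to the terminal carbon C4.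

What is new in the product? C1 now bears B5, with its two remaining bromine atoms, next to the tert-butyl group. C4 bears Br6 next to its hydrogen, and the double bond is drawn with the tert-butyl group trans to Br6.

Barriers from the separated molecules, in electronic energy, in the gas phase, on geometries optimised at B3LYP-D3(BJ)/def2-SVP.

21.6 kcal/mol at B3LYP/def2-SVP, 10.2 kcal/mol at B3LYP-D3(BJ)/def2-SVP: this step's barrier moves by -11.4 kcal/mol between the two. Of its class 53 steps are computed alike: for them that move has a median of -8.0 kcal/mol, and eight of ten lie between -10.4 kcal/mol and -6.1 kcal/mol: this step lies under the lower end of that span. The rule to carry over to a next step of this class computed alike: barrier at B3LYP/def2-SVP plus the class's median gives the barrier at B3LYP-D3(BJ)/def2-SVP, within 2.4 kcal/mol for eight of ten or more of the steps counted. If nothing is added, this step's barrier at B3LYP/def2-SVP is 11.4 kcal/mol off the one at B3LYP-D3(BJ)/def2-SVP; once the median is added the distance is 3.4 kcal/mol (the sum: 13.6 kcal/mol): outside the allowance. This step belongs to the 53 steps counted.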